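Start with what stands on the reacting carbons as drawn. The diene `CO[C:3]([CH:1]=[CH2:8])=[CH2:9]` is a chain of four carbons, with one double bond between C1 and C8 and another between C3 and C9, the two joined through C1-C3. The methoxy group sits on C3, one of the two inner carbons. C1, the other inner carbon, carries one hydrogen. The two ends, C8 and C9, are methylene ends: C8 is bonded to C1, and C9 is bonded to the carbon with the methoxy group. The partner, `O=C1NC(=O)[CH:4]=[CH:7]1`, is a ring of five atoms: C4, C7, two carbonyl carbons and a nitrogen that carries a hydrogen. C4 and C7 are joined by a double bond, each carries one hydrogen, and each is bonded to one carbonyl carbon.

Now the bonds. Two bonds form, C8-C7 and C9-C4, and a new ring of six carbons closes through C8, C1, C3, C9, C4 and C7. In the same step C1-C3 rises to a double bond, while C8-C1, C3-C9 and C7-C4 each drop to a single bond. Written out with its labels, the change is `CO[C:3]([CH:1]=[CH2:8])=[CH2:9].O=C1NC(=O)[CH:4]=[CH:7]1>>CO[C:3]1=[CH:1][CH2:8][C@H:7]2C(=O)NC(=O)[C@H:4]2[CH2:9]1`.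

The fork lies in how the two partners meet. Both paths make and break the same bonds, and they go by two names, endo and exo. As drawn, the endo path ends in `CO[C:3]1=[CH:1][CH2:8][C@H:7]2C(=O)NC(=O)[C@H:4]2[CH2:9]1` and the exo path in `CO[C:3]1=[CH:1][CH2:8][C@@H:7]2C(=O)NC(=O)[C@@H:4]2[CH2:9]1`, but these two drawings are mirror images, and the handedness shown at C7 and C4 is arbitrary, since each path gives both enantiomers.

The forecaster reasoned that the endo path would allow contact between the carbonyl carbons of the imide and the inner carbons of the diene. It thought that this contact would lower the endo transition state. The forecaster judged that the compact imide ring would bring no strong penalty on that path. It reasoned that the methoxy group on C3 would not reach the imide on either path. The forecaster expected that the endo transition state would lie below the exo one, and it guessed a figure for the gap.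

What follows is electronic energy at ωB97M-V/def2-TZVP on geometries from B3LYP-D3(BJ)/def2-SVP in the gas phase wherever nothing else is named, with each barrier counted from the separated molecules. The blind forecast that the endo path would have the lower barrier holds: the barrier in electronic energy above the separated molecules at ωB97M-V/def2-TZVP//B3LYP-D3(BJ)/def2-SVP in the gas phase on the endo path, 12.4 kcal/mol, is lower than that on the exo path, 16.2 kcal/mol. As for the size of the gap, the blind forecast of 1.5 kcal/mol for the gap by which the endo path would lie below the other, both barriers taken in electronic energy above the separated molecules at ωB97M-V/def2-TZVP//B3LYP-D3(BJ)/def2-SVP in the gas phase, came out 2.3 kcal/mol too small.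

The endo path is favoured over the exo path, of the paths computed. In one figure, the barrier in electronic energy above the separated molecules at ωB97M-V/def2-TZVP//B3LYP-D3(BJ)/def2-SVP in the gas phase of the exo path lies 3.8 kcal/mol above that of the endo path.

The next thing to look at is the pair of transition states themselves, where C8 meets C7 and C9 meets C4, and where the reacting atoms form a ring of six atoms on each path. For the structures that come next, by bond order is meant the Wiberg bond order in the IAO basis, by charge the IAO charge, at B3LYP-D3(BJ)/def2-SVP. The place of each saddle point along its own path comes first: the transition state is early in both paths. On the two new bonds and on the four carbons that carry them, the two paths are about the same in the share of its change in bond order that C8-C7 has made, the share of its change in bond order that C9-C4 has made, the charge on C8, the charge on C9, the charge on C7 and the charge on C4, all at the transition state.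

Then the far side of the reaction, the two products with their new ring. Here the reaction energy in electronic energy between the separate, relaxed molecules of the two sides at ωB97M-V/def2-TZVP//B3LYP-D3(BJ)/def2-SVP in the gas phase on the endo path, -49.0 kcal/mol, and that on the exo path, -49.0 kcal/mol, are about the same.

The method that produced the geometries has barriers of its own, and there the barrier in electronic energy above the separated molecules at B3LYP-D3(BJ)/def2-SVP in the gas phase on the endo path, 4.7 kcal/mol, is lower than that on the exo path, 9.3 kcal/mol.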